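`O=[c:5]1[o:3][n:9][c:7]([CH:6]2CCC2)[o:2]1`

A cyclobutyl group sits on C7 of the five-membered ring in the step `O=[c:5]1[o:3][n:9][c:7]([CH:6]2CCC2)[o:2]1>>O=[C:5]=[O:3].C1C[CH:6]([N:9]=[C:7]=[O:2])C1`. As drawn, from left to right, this step is a loss of carbon dioxide from a dioxazolone to an isocyanate (the Lossen type). The ring of the reactant `O=[c:5]1[o:3][n:9][c:7]([CH:6]2CCC2)[o:2]1` holds, in order, C5, O3, N9, C7 and O2, with O2 bonded back to C5. C5 carries an exocyclic carbonyl oxygen in addition to its two ring oxygens, O3 and O2. N9 bears no substituent of its own. The substituent on C7 is attached through C6, a carbon of the four-membered ring that bears one hydrogen. Two separate molecules stand on the product side. One is carbon dioxide, `O=[C:5]=[O:3]`, built from C5, O3 and the exocyclic oxygen. The other is cyclobutyl isocyanate, `[O:2]=[C:7]=[N:9][CH:6]1CCC1`, in which N9 links C6 to C7 and C7 carries O2. The new bond is C6-N9. Three bonds of the reactant are gone: C6-C7, N9-O3 and C5-O2. C6 passes from C7 to N9. C7-O2 and O3-C5 each rise to a double bond. By reaction energy is meant the difference between the separate, relaxed molecules of the two sides; the energies are electronic, in the gas phase; both levels are run on one set of geometries, from B3LYP-D3(BJ)/def2-SVP. At B3LYP-D3(BJ)/def2-SVP this step's reaction energy is -40.1 kcal/mol; at B3LYP-D3(BJ)/def2-TZVP it is -44.2 kcal/mol: the reaction energy shifts by -4.1 kcal/mol. In this class, with 256 steps counted, shifts run from -4.5 kcal/mol to -3.5 kcal/mol in eight cases of ten, with a median of -3.9 kcal/mol; among those counted, this step lies inside that span. On a further step of the class, the reaction energy at B3LYP-D3(BJ)/def2-TZVP is estimated as the one at B3LYP-D3(BJ)/def2-SVP less 3.9 kcal/mol, usually to within 0.6 kcal/mol, that span's farthest reach from its median; what the margin covers is the shift's spread among the counted steps, not the error of either level. On this step: -40.1 kcal/mol less 3.9 kcal/mol gives -44.0 kcal/mol, where B3LYP-D3(BJ)/def2-TZVP gives -44.2 kcal/mol, a gap of 0.2 kcal/mol, inside the margin.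

How often such an estimate holds was counted on some computed cases of the class; for further cases it may hold less often.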